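The question is how far apart the two computed barriers of this step stand, whether the step goes with its class, and what allowance belongs to a next step of that class. In the step `C[N:9]([NH2:4])[CH:5](C)[C:2](=O)O>>[H]/[N:4]=[N+:9](/C)[CH-:5]C.O=[CH:2]O`, the reactant `C[CH:5]([C:2](=O)O)[N:9](C)[NH2:4]` has C5 flanked by a methyl group, a hydrogen, the carboxylic acid carbon C2 and N9; C2 bears a doubly bonded oxygen and a hydroxyl group; N9 bears a methyl group and N4; and N4 carries two hydrogens, H4 among them. The bonds that change in this step: a carbon-hydrogen bond forms, a carbon-carbon bond breaks, a hydrogen-nitrogen bond breaks and a nitrogen-nitrogen single bond becomes a double bond; the members of its class, steps that start from one molecule, drawn from a public data set and recomputed here, share this pattern. The sorting looks at the changing bonds and at which of them share an atom, at nothing beyond in the molecule; the members hold up to 10 non-hydrogen atoms. C5-C2 breaks, and the carboxylic acid group leaves C5. N4-H4 breaks, and H4 ends up on C2, where C2-H4 forms. N9-N4 rises to a double bond. At the saddle point, C2, C5, N9, N4 and H4 make up the ring of five reacting atoms. One molecule gives two: `O=[CH:2]O`, formic acid, whose C2 now bears the former H4, and `[H]/[N:4]=[N+:9](/C)[CH-:5]C`, where N4 bears a single hydrogen and a double bond to N9, N9 a positive formal charge, and C5 a negative formal charge beside its methyl group and hydrogen. On geometries from B3LYP-D3(BJ)/def2-SVP throughout: electronic energies in the gas phase, with barriers from the minimum at the reactant end of the path. 62.3 kcal/mol at M06-2X/def2-TZVP, 62.1 kcal/mol at ωB97M-V/def2-TZVP: this step's barrier moves by -0.2 kcal/mol between the two. Among the 57 steps of its class computed alike the median move is 0.0 kcal/mol; between -0.5 kcal/mol and +0.4 kcal/mol lie eight of ten: this step lies inside that span. In the median the class hardly moves, by 0.0 kcal/mol: what matters is the allowance; take the barrier at M06-2X/def2-TZVP of a next step computed alike and add the median of its class; the barrier at ωB97M-V/def2-TZVP should lie within 0.5 kcal/mol of that: it held in eight of ten or more of these steps. If nothing is added, this step's barrier at M06-2X/def2-TZVP is 0.2 kcal/mol off the one at ωB97M-V/def2-TZVP; with the median added the sum reads 62.3 kcal/mol and misses by 0.2 kcal/mol: within the allowance. This step is itself among the 57 steps counted.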